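How high is the barrier of the step `C[C:3](=[O:9])[N:2](C1CCCC1)[SiH3:1]>>C/[C:3]([O:9][SiH3:1])=[N:2]\C1CCCC1`, and in which kinds of energy can it be quoted? N2 carries three groups: a silyl group through Si1, a cyclopentyl ring and the acyl carbon C3. Si1 bears three hydrogens, and N2 bears none. C3 holds a methyl group and is drawn with a double bond to O9, so O9 stands two bonds away from N2 and has no silicon on it in the reactant. In the product the silyl group sits on O9, while the cyclopentyl ring and the methyl group stay where they were. Si1-O9 forms and Si1-N2 breaks. N2-C3 rises to a double bond, and C3-O9 drops to a single bond.

As drawn, from left to right, this step is a 1,3-shift of a silyl group from nitrogen to oxygen.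

The forecaster pictured Si1 bonded to N2 and O9 at once in a cyclic transition state. From the structures one would expect silicon to expand its coordination readily and O9 to act as a nearby internal nucleophile. The forecaster reasoned that partial breaking of a strong silicon-nitrogen bond would temper this ease. The forecaster argued that a silicon-oxygen bond stronger than the silicon-nitrogen bond would favour the product. It expected the lost amide stabilisation to offset this gain largely. It thought that relief around N2 would tip the balance slightly toward the product, leaving the product below the reactant.

Energies are given in electronic energy at ωB97M-V/def2-TZVP//B3LYP-D3(BJ)/def2-SVP in the gas phase and a barrier is counted from the reactant at its lowest located minimum, unless something else is named. For the saddle point, the calculation finds a barrier that comes to 10.1 kcal/mol above the reactant at its lowest located minimum, in electronic energy at ωB97M-V/def2-TZVP//B3LYP-D3(BJ)/def2-SVP in the gas phase. The blind forecast of 21.0 kcal/mol for the barrier in electronic energy above the reactant at its lowest located minimum at ωB97M-V/def2-TZVP//B3LYP-D3(BJ)/def2-SVP in the gas phase proved 10.9 kcal/mol too high.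

The next kind of energy gives a barrier that comes to 9.6 kcal/mol above the reactant at its lowest located minimum, in electronic energy with zero-point energy at ωB97M-V/def2-TZVP//B3LYP-D3(BJ)/def2-SVP in the gas phase. Then comes a barrier that comes to 9.3 kcal/mol above the reactant at its lowest located minimum, in enthalpy at ωB97M-V/def2-TZVP//B3LYP-D3(BJ)/def2-SVP in the gas phase.

The free energy of activation is the difference in Gibbs free energy between the saddle point and the reactant, the quantity that enters the rate of the step. For this quantity the computed value is a barrier that comes to 10.2 kcal/mol above the reactant at its lowest located minimum, in free energy (harmonic, 1 atm) at ωB97M-V/def2-TZVP//B3LYP-D3(BJ)/def2-SVP in the gas phase. The treatment of the low modes is the next choice, and it yields a barrier that comes to 10.0 kcal/mol above the reactant at its lowest located minimum, in free energy (low modes after Grimme, 1 atm) at ωB97M-V/def2-TZVP//B3LYP-D3(BJ)/def2-SVP in the gas phase. The standard state is the remaining choice: the harmonic treatment has a barrier that comes to 10.2 kcal/mol above the reactant at its lowest located minimum, in free energy (harmonic, 1 M) at ωB97M-V/def2-TZVP//B3LYP-D3(BJ)/def2-SVP in the gas phase, and the other treatment has a barrier that comes to 10.0 kcal/mol above the reactant at its lowest located minimum, in free energy (low modes after Grimme, 1 M) at ωB97M-V/def2-TZVP//B3LYP-D3(BJ)/def2-SVP in the gas phase.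

The step leads to the silyl group on O9. The path ends with a 1.7 kcal/mol reaction energy between the minima at the two ends of the path, in electronic energy at ωB97M-V/def2-TZVP//B3LYP-D3(BJ)/def2-SVP in the gas phase. The same path shows a 3.2 kcal/mol reaction energy between the minima at the two ends of the path, in electronic energy at B3LYP-D3(BJ)/def2-SVP in the gas phase. The step also has a 2.1 kcal/mol reaction energy between the reactant and the product, each at its lowest located minimum, in electronic energy at ωB97M-V/def2-TZVP//B3LYP-D3(BJ)/def2-SVP in the gas phase. As for the balance between the two ends, the blind forecast of -4.0 kcal/mol for the reaction energy in electronic energy between the reactant and the product, each at its lowest located minimum at ωB97M-V/def2-TZVP//B3LYP-D3(BJ)/def2-SVP in the gas phase proved 6.1 kcal/mol too low.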